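I start with the drawing. One partner is `C/[N:3]=[N+:9](\C)[N-:4]C(=O)CC#N`, a chain of three nitrogens. N3 at one end carries a methyl group and has a double bond to N9. N9 in the middle carries the second methyl group and the formal positive charge. N4 at the other end carries the formal negative charge and an acyl group, whose carbonyl bears a methylene with a cyano group on it. The other partner is `Cl[C:2]#[CH:7]`. C2 carries the chlorine, C7 carries the hydrogen, and a triple bond joins them.

So the chain has two different ends and the alkyne has two different ends. N3 and N4 must each take one alkyne carbon, and a ring of five atoms closes: N3, N9, N4, and the two carbons. I count two ways to do that.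

Path 1 is `C/[N:3]=[N+:9](\C)[N-:4]C(=O)CC#N.Cl[C:2]#[CH:7]>>C[N:3]1[N:9](C)[N:4](C(=O)CC#N)[C:2](Cl)=[CH:7]1`. Here N3-C7 forms and N4-C2 forms. The chlorine ends up on the ring carbon bonded to N4, next to the acyl group.

Path 2 is `C/[N:3]=[N+:9](\C)[N-:4]C(=O)CC#N.Cl[C:2]#[CH:7]>>C[N:3]1[N:9](C)[N:4](C(=O)CC#N)[CH:7]=[C:2]1Cl`. Here N3-C2 forms and N4-C7 forms. The chlorine ends up on the ring carbon bonded to N3, next to a methyl group. In both products N3-N9 drops to a single bond, and C2 and C7 stay joined by a double bond.

What would one guess from the structures alone? The forecaster reasoned that N4 would be the nucleophilic end of the chain and N3 the electrophilic end. It reasoned that the acyl group would damp N4 but leave it the larger share of the occupied frontier density. The forecaster thought, probably mistakenly, that the lone pair on chlorine would push the large lobe of the empty orbital onto C7; such donation usually puts that lobe on C2. On the forecaster's premise, the pairing would put N4 on C7 and N3 on C2, the bonds of path 2. The forecaster argued that path 1 would bring the chlorine next to the carbonyl, while path 2 would leave the chlorine beside a small methyl group. The forecaster expected that path 2 would have the lower barrier. It guessed how large the gap between the two barriers would be.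

Energies next: unless something else is named, an energy here is an electronic energy at ωB97M-V/def2-TZVP on geometries from B3LYP-D3(BJ)/def2-SVP in the gas phase, and a barrier is counted from the separated molecules. Concerning the ordering of the two paths, the blind forecast that path 2 would have the lower barrier holds: the barrier in electronic energy above the separated molecules at ωB97M-V/def2-TZVP//B3LYP-D3(BJ)/def2-SVP in the gas phase on path 2, 11.5 kcal/mol, is lower than that on path 1, 13.4 kcal/mol. The blind forecast of 2.5 kcal/mol for the gap by which path 2 would lie below the other, both barriers taken in electronic energy above the separated molecules at ωB97M-V/def2-TZVP//B3LYP-D3(BJ)/def2-SVP in the gas phase, came out 0.6 kcal/mol too large, which counts as a hit.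

I now commit to the ranking. Path 2 is favoured over path 1, of the paths computed, and the barrier in electronic energy above the separated molecules at ωB97M-V/def2-TZVP//B3LYP-D3(BJ)/def2-SVP in the gas phase of path 1 lies 1.9 kcal/mol above that of path 2.

Next I go to the transition states. In each, the reacting atoms form a ring of five atoms. I take path 1 and look at its two forming bonds. N3-C7 at the transition state of path 1, 2.10 Å, is shorter than N4-C2, 2.26 Å. Distances give me the positions of the atoms. For how far each bond has come I need a measure, and here bond orders are Wiberg bond orders in the IAO basis, at B3LYP-D3(BJ)/def2-SVP. N3-C7 stands at 31% of its change in bond order at the transition state of path 1, and N4-C2 stands at 25% of its change in bond order.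

Now path 2, with the two questions again. N3-C2 at the transition state of path 2, 2.16 Å, and N4-C7, 2.17 Å, are about the same. N3-C2 stands at 29% of its change in bond order at the transition state of path 2, and N4-C7 stands at 29% of its change in bond order. N4-C7 and N3-C2 are about equally far along at the transition state of path 2.

Where do these saddle points sit along their paths? The transition state is early in both paths.

That leaves the far side of the reaction. The two rings are `CN1C=C(Cl)N(C(=O)CC#N)N1C` and `CN1C(Cl)=CN(C(=O)CC#N)N1C`. They differ in where the chlorine and the hydrogen sit. The reaction energy in electronic energy between the separate, relaxed molecules of the two sides at ωB97M-V/def2-TZVP//B3LYP-D3(BJ)/def2-SVP in the gas phase on path 2, -65.7 kcal/mol, is lower than that on path 1, -62.6 kcal/mol.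

I end with the barriers on the geometries' own method. The barrier in electronic energy above the separated molecules at B3LYP-D3(BJ)/def2-SVP in the gas phase on path 2, 5.9 kcal/mol, is lower than that on path 1, 8.1 kcal/mol.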